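What sits on the atoms that have to react? The reaction as drawn is `C/[N:9]=[N+:8](\C)[N-:3]C(=O)C(F)F.Br[C:5]#[CH:7]>>C[N:9]1[N:8](C)[N:3](C(=O)C(F)F)[CH:7]=[C:5]1Br`. In the first molecule N3 carries the difluoroacetyl group and a formal negative charge, N8 carries a methyl group and a formal positive charge, and N9 carries a methyl group. In the alkyne, C5 bears the bromine and C7 bears a hydrogen. Two bonds form, N9-C5 and N3-C7, and the product has a five-membered ring.

The step drawn here, read from left to right, is a 1,3-dipolar cycloaddition of an azimine to an alkyne.

What could be said about the height of the climb from these structures alone? The forecaster reasoned that N3 was the nucleophilic end and C7 the more exposed carbon. It expected this polarity match to lower the barrier. The forecaster thought that the difluoroacetyl group would make the dipole somewhat less nucleophilic. It reasoned that both partners were small and that the dipole would bend easily. For the energy released, two strong carbon-nitrogen bonds should replace one alkyne pi bond and the delocalisation of the dipole. The forecaster thought that lone-pair repulsion along the nitrogen chain would temper the exothermicity, but it still expected a clearly exothermic step.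

Before any height can be quoted, the terms must be fixed: the level is ωB97M-V/def2-TZVP//B3LYP-D3(BJ)/def2-SVP in the gas phase and the energies are given in electronic energy, unless something else is named; a barrier is counted from the separated molecules. The calculation finds a barrier in electronic energy above the separated molecules at ωB97M-V/def2-TZVP//B3LYP-D3(BJ)/def2-SVP in the gas phase that comes to 11.5 kcal/mol. The blind forecast of 17.0 kcal/mol for the barrier in electronic energy above the separated molecules at ωB97M-V/def2-TZVP//B3LYP-D3(BJ)/def2-SVP in the gas phase lies 5.5 kcal/mol over the calculated value.

From where else can the count start? A second count gives a barrier in electronic energy above the complex of the two partners at ωB97M-V/def2-TZVP//B3LYP-D3(BJ)/def2-SVP in the gas phase that comes to 16.6 kcal/mol. How far apart do the two zeros lie where the geometries were optimised? Counted from the complex of the two partners the barrier in electronic energy at B3LYP-D3(BJ)/def2-SVP in the gas phase is 8.2 kcal/mol higher than counted from the separated molecules. Keep basis-set superposition in mind: with a double-zeta basis, partners that sit close use each other's basis functions, so the complex and the saddle point both come out a few kcal/mol too low relative to the separated molecules.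

A sceptic next asks what a change of functional and basis does to one and the same saddle point. On the geometries optimised at B3LYP-D3(BJ)/def2-SVP, the saddle point's and those of the minima on both sides, the barrier in electronic energy above the separated molecules in the gas phase comes to 5.2 kcal/mol at B3LYP-D3(BJ)/def2-SVP, 4.3 kcal/mol at B3LYP-D3(BJ)/6-31G(d), 4.6 kcal/mol at PBE0-D3(BJ)/def2-SVP, 14.3 kcal/mol at ωB97X-D/def2-TZVP and 11.5 kcal/mol at ωB97M-V/def2-TZVP. Each alternative can then be held against the level of the geometry. First, going from B3LYP-D3(BJ)/def2-SVP to B3LYP-D3(BJ)/6-31G(d)//B3LYP-D3(BJ)/def2-SVP, in electronic energy in the gas phase, moves the barrier, counted from the separated molecules, by 0.9 kcal/mol, which counts as about the same. Next, going from B3LYP-D3(BJ)/def2-SVP to PBE0-D3(BJ)/def2-SVP//B3LYP-D3(BJ)/def2-SVP, in electronic energy in the gas phase, moves the barrier, counted from the separated molecules, by 0.6 kcal/mol, which counts as about the same. Then, going from B3LYP-D3(BJ)/def2-SVP to ωB97X-D/def2-TZVP//B3LYP-D3(BJ)/def2-SVP, in electronic energy in the gas phase, raises the barrier, counted from the separated molecules, by 9.1 kcal/mol.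

Where does the step lead? The step shows a reaction energy in electronic energy between the minima at the two ends of the path at ωB97M-V/def2-TZVP//B3LYP-D3(BJ)/def2-SVP in the gas phase that comes to -61.9 kcal/mol. The path also shows a reaction energy in electronic energy between the minima at the two ends of the path at B3LYP-D3(BJ)/def2-SVP in the gas phase that comes to -61.9 kcal/mol. The calculation adds a reaction energy in electronic energy between the separate, relaxed molecules of the two sides at ωB97M-V/def2-TZVP//B3LYP-D3(BJ)/def2-SVP in the gas phase that comes to -67.0 kcal/mol. The blind forecast of -48.0 kcal/mol for the reaction energy in electronic energy between the separate, relaxed molecules of the two sides at ωB97M-V/def2-TZVP//B3LYP-D3(BJ)/def2-SVP in the gas phase lies 19.0 kcal/mol over the calculated value.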